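The groups around the reacting atoms can be read directly from the drawing of `O=C[C:4]([CH:1]=[CH2:3])=[CH2:9].Fc1cccc(C[CH:5]=[O:8])c1>>O=C[C:4]1=[CH:1][CH2:3][C@@H:5](Cc2cccc(F)c2)[O:8][CH2:9]1`. A formyl group sits on C4, which is also bonded to C1 and C9. C9 is a methylene end, and C3 is the methylene end of the vinyl arm on C4. In the second molecule, C5 is the aldehyde carbon, double-bonded to O8, and a methylene group links C5 to a fluorinated benzene ring. Two bonds form, C3-C5 and C9-O8, and they close a ring of six atoms in the product. C5-O8, C3-C1 and C4-C9 each drop to a single bond, while C1-C4 rises to a double bond. The formyl group remains on C4 in the product.

The step drawn here, read from left to right, is a hetero-Diels-Alder reaction of a diene with a heterodienophile.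

The forecaster reasoned that the formyl group would draw electron density from the diene. It thought that neither partner had a good donor. The forecaster judged the carbonyl group a poor dienophile next to an alkene. It also assumed that nothing would activate that carbonyl group. One would then expect a barrier above that of a typical all-carbon cycloaddition. The forecaster reasoned that trading a carbon-oxygen pi bond and a carbon-carbon pi bond for two sigma bonds would release energy, and it thought the release would be smaller than in an all-carbon cycloaddition because the carbon-oxygen pi bond is strong. Conjugation of the formyl group with the ring alkene should help the product somewhat.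

For the numbers that follow, unless the sentence names something else, read every energy as electronic energy at ωB97M-V/def2-TZVP on geometries from B3LYP-D3(BJ)/def2-SVP in the gas phase and every barrier as measured from the separated molecules. The calculation gives a barrier that comes to 19.2 kcal/mol above the separated molecules, in electronic energy at ωB97M-V/def2-TZVP//B3LYP-D3(BJ)/def2-SVP in the gas phase. The blind forecast of 27.0 kcal/mol for the barrier in electronic energy above the separated molecules at ωB97M-V/def2-TZVP//B3LYP-D3(BJ)/def2-SVP in the gas phase lies 7.8 kcal/mol over the calculated value.

The count can also begin elsewhere. The complex of the two partners offers a barrier that comes to 26.6 kcal/mol above the complex of the two partners, in electronic energy at ωB97M-V/def2-TZVP//B3LYP-D3(BJ)/def2-SVP in the gas phase. The distance between the two zeros can be stated as well. Counted from the complex of the two partners the barrier in electronic energy at B3LYP-D3(BJ)/def2-SVP in the gas phase is 9.6 kcal/mol higher than counted from the separated molecules. The depth of the complex is no sharp number here: in a double-zeta basis close partners borrow each other's basis functions, and that lowers both the complex and the transition state by a few kcal/mol against the separated molecules.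

The next question concerns the method applied to the same structures. Keeping the structures of the saddle point and of the minima on both sides as B3LYP-D3(BJ)/def2-SVP gave them, the barrier in electronic energy above the separated molecules in the gas phase is 12.2 kcal/mol at B3LYP-D3(BJ)/def2-SVP, 18.8 kcal/mol at ωB97X-D/6-311+G(d,p), 15.9 kcal/mol at ωB97X-D/def2-SVP and 19.2 kcal/mol at ωB97M-V/def2-TZVP. Expressed as a shift, with B3LYP-D3(BJ)/def2-SVP as the reference, ωB97X-D/def2-SVP//B3LYP-D3(BJ)/def2-SVP gives a barrier, counted from the separated molecules, that is 3.7 kcal/mol higher, in electronic energy in the gas phase. Likewise, with B3LYP-D3(BJ)/def2-SVP as the reference, ωB97X-D/6-311+G(d,p)//B3LYP-D3(BJ)/def2-SVP gives a barrier, counted from the separated molecules, that is 6.6 kcal/mol higher, in electronic energy in the gas phase.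

Continuum media come last. At B3LYP-D3(BJ)/def2-SVP, in electronic energy, a conductor-like polarizable continuum model of acetonitrile in place of the gas phase raises the barrier, counted from the separated molecules, by 1.2 kcal/mol. Next, at B3LYP-D3(BJ)/def2-SVP, in electronic energy, a conductor-like polarizable continuum model of toluene in place of the gas phase moves the barrier, counted from the separated molecules, by 0.7 kcal/mol: the two values count as about the same. Finally, at B3LYP-D3(BJ)/def2-SVP, in electronic energy, the SMD (solvation model based on density) continuum model of toluene in place of the gas phase raises the barrier, counted from the separated molecules, by 1.1 kcal/mol.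

The step leads to the ring product. The path closes with a reaction energy that comes to -18.2 kcal/mol between the minima at the two ends of the path, in electronic energy at ωB97M-V/def2-TZVP//B3LYP-D3(BJ)/def2-SVP in the gas phase. The same minima show a reaction energy that comes to -17.2 kcal/mol between the minima at the two ends of the path, in electronic energy at B3LYP-D3(BJ)/def2-SVP in the gas phase. The two sides show a reaction energy that comes to -32.4 kcal/mol between the separate, relaxed molecules of the two sides, in electronic energy at ωB97M-V/def2-TZVP//B3LYP-D3(BJ)/def2-SVP in the gas phase. The blind forecast of -18.0 kcal/mol for the reaction energy in electronic energy between the separate, relaxed molecules of the two sides at ωB97M-V/def2-TZVP//B3LYP-D3(BJ)/def2-SVP in the gas phase lies 14.4 kcal/mol over the calculated value.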